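`O=[C:2]1[CH2:1][C@@:4](c2ccccn2)(C(F)(F)F)[O:9]1>>O=[C:2]=[CH2:1].FC(F)(F)[C:4](c1ccccn1)=[O:9]`

`O=C(C(F)(F)F)[C@:4]1(C(F)(F)F)[CH2:1][C:2](=O)[O:9]1>>O=[C:2]=[CH2:1].O=C(C(F)(F)F)[C:4](C(F)(F)F)=[O:9]`

The pair shown is made of two reactions of a single class: each time, from left to right as drawn, a [2+2] cycloreversion of a beta-lactone to a ketene and a carbonyl compound.

Both reactions have one molecule on the left-hand side, a beta-lactone with a four-membered ring, and two molecules on the right-hand side, one of which is ketene in both. The ring atoms are the methylene carbon C1, the carbonyl carbon C2, the ring oxygen O9 and the quaternary carbon C4. Two bonds break, C1-C4 and O9-C2. C1-C2 rises to a double bond, and C1 and C2, with the oxygen already double-bonded to C2, make up the ketene. C4-O9 rises to a double bond, and this new carbonyl group belongs to the second product. The one group that is changed is a substituent on C4: a 2-pyridyl group in the 2-pyridyl member, a trifluoroacetyl group in the trifluoroacetyl member. On both sides of each reaction it stands directly on C4, an atom whose bonds change. In the 2-pyridyl member, the ring carbon next to the pyridine nitrogen is bonded to C4, which places that nitrogen two bonds from C4. In the trifluoroacetyl member, the carbonyl carbon of the group is bonded to C4, which places its oxygen two bonds from C4. The second product of the 2-pyridyl member is a ketone, and that of the trifluoroacetyl member has two directly bonded carbonyl groups.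

Right-hand side less left-hand side, taken between the separate, relaxed molecules of the two sides: that is either member's reaction energy; what is compared throughout is the electronic reaction energy in the gas phase; a difference of 1.0 kcal/mol or less is too close to call; above that, the lower reaction energy is the more negative or less positive one; structures are not part of the comparison: reactants and products are those optimised at B3LYP-D3(BJ)/def2-SVP for both levels.

At B3LYP-D3(BJ)/def2-SVP the reaction energy of the 2-pyridyl member is 33.2 kcal/mol and that of the trifluoroacetyl member 37.5 kcal/mol; the two differ by 4.3 kcal/mol, with the 2-pyridyl member the lower.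

At ωB97M-V/def2-TZVP the 2-pyridyl member shows a reaction energy of 34.5 kcal/mol, the trifluoroacetyl member one of 37.3 kcal/mol: a difference of 2.8 kcal/mol, and the 2-pyridyl member lies lower.

Run the trifluoroacetyl member's reaction forwards and the 2-pyridyl member's backwards, on paper: the energy of that exchange is the trifluoroacetyl member's reaction energy less the 2-pyridyl member's.

The 2-pyridyl member's reaction energy shifts by +1.3 kcal/mol between B3LYP-D3(BJ)/def2-SVP and ωB97M-V/def2-TZVP; the trifluoroacetyl member's shifts by -0.2 kcal/mol; with its sign, the difference is +4.3 kcal/mol before and +2.8 kcal/mol after the change, 1.5 kcal/mol apart.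

In this class, where 170 pairs of 138 reactions are counted, a pair's difference changes by a median of 0.8 kcal/mol, against 1.0 kcal/mol for a reaction energy alone, both as sizes; in eight pairs out of ten the change is 1.4 kcal/mol or less; a lower member can be named at B3LYP-D3(BJ)/def2-SVP in 136 pairs: at ωB97M-V/def2-TZVP the same member is lower in 126, the other in none, and the call is too close in 10; the pairs counted for the class include this pair.

If a pair is a new one of this class, take the difference as it stands at B3LYP-D3(BJ)/def2-SVP and use that value at ωB97M-V/def2-TZVP: eight pairs out of ten stay within 1.4 kcal/mol; of the 136 ranked pairs the ranking survives in 126; single reaction energies are shifted more, but less than twice as much: 1.0 kcal/mol against 0.8 kcal/mol in the median; the accuracy of either level is not what these counts test.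

For this pair the rule is off by 1.5 kcal/mol, a miss outside the 1.4 kcal/mol that covers eight pairs in ten; the 2-pyridyl member stays the lower member, at B3LYP-D3(BJ)/def2-SVP and at ωB97M-V/def2-TZVP.

How often such an estimate holds was counted on some computed cases of the class; for further cases it may hold less often.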